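`C/[CH:5]=[CH:8]/[CH2:1][O:2]/[CH:6]=[CH:7]/c1cccc(C(F)(F)F)c1`

Notes to self, reading the chain from the methyl end. C5 carries a methyl group and is double-bonded to C8. C8 is joined to the methylene C1, and C1 to the ether oxygen O2. On the far side of O2 sits C6, double-bonded to C7, and C7 carries an aryl ring with a trifluoromethyl group in the meta position.

The step as drawn: `C/[CH:5]=[CH:8]/[CH2:1][O:2]/[CH:6]=[CH:7]/c1cccc(C(F)(F)F)c1>>C[C@@H:5]([CH:8]=[CH2:1])[C@H:7](c1cccc(C(F)(F)F)c1)[CH:6]=[O:2]`.

As drawn, from left to right, this step is a Claisen-type [3,3]-sigmatropic rearrangement of an allyl vinyl or allyl aryl ether, sulfide or amine.

Reading the two sides against each other: C7-C5 forms and O2-C1 breaks. C6-O2 rises to a double bond, and C1-C8 rises to a double bond. C7-C6 drops to a single bond, and C8-C5 drops to a single bond. On the right, C6 is an aldehyde carbon, C8 and C1 make a vinyl group, C7 still bears the aryl ring and C5 still bears the methyl group. In the calculation the reacting atoms form a ring of six atoms at the transition state, in a boat shape.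

The forecaster reasoned that the reorganization would have no intermediate and that the path would run in one stage through one transition state. The forecaster expected O2-C1 to change before C7-C5 because the weaker carbon-oxygen bond should loosen early. The forecaster judged that the transition state would be central, near the midpoint of the path. The forecaster argued that the boat should add to the barrier. It also reasoned that aryl conjugation at C7 should take some of that back.

For the path itself, energies are given in electronic energy at B3LYP-D3(BJ)/def2-SVP in the gas phase, unless something else is named, and a barrier is counted from the minimum at the reactant end of the path. By bond order is meant the Wiberg bond order in the IAO basis.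

On C7-C5 and O2-C1, 27% into the stretch of the path in which the bonds change, the electronic energy at B3LYP-D3(BJ)/def2-SVP in the gas phase stands at 25.5 kcal/mol above the minimum at the reactant end of the path; C7-C5 is 2.63 Å long (bond order 0.12), O2-C1 is 1.90 Å long (0.50).

Where does the transition state lie? The transition state comes at 40% of the stretch of the path in which the bonds change. On its position, the blind forecast that the transition state would be central holds: judged by how far the bond changes have come at the transition state, 46% on average (under 40% early, over 60% late), the transition state is central; the per cent of the stretch says where it lies on the way, which is another measure.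

How high is the top of the path? The climb comes out as a 34.1 kcal/mol barrier in electronic energy above the minimum at the reactant end of the path at ωB97M-V/def2-TZVP//B3LYP-D3(BJ)/def2-SVP in the gas phase. Beside it stands a 27.1 kcal/mol barrier in electronic energy above the minimum at the reactant end of the path at B3LYP-D3(BJ)/def2-SVP in the gas phase. The blind forecast of 32.0 kcal/mol for the barrier in electronic energy above the minimum at the reactant end of the path at B3LYP-D3(BJ)/def2-SVP in the gas phase lies 4.9 kcal/mol over the calculated value.

Do O2-C1 and C7-C5 change together or one after the other? O2-C1 is half changed at 29% of the stretch of the path in which the bonds change, and C7-C5 is half changed at 63% of that stretch. The blind forecast that O2-C1 would change before C7-C5 along the path holds: along the path O2-C1 changes before C7-C5. On the course of the whole path, the forecast that the path would run in one stage holds: the path runs in one stage.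

Then, for C7-C5 and O2-C1, 98% into the stretch of the path in which the bonds change, the electronic energy at B3LYP-D3(BJ)/def2-SVP in the gas phase stands at 7.0 kcal/mol above the minimum at the reactant end of the path; C7-C5 is 1.72 Å long (bond order 0.85), O2-C1 is 2.62 Å long (0.01).

The point at 98% of that stretch is not the path's end: its energy stands 17.4 kcal/mol above the minimum at the product end of the path. The whole step has a reaction energy in electronic energy between the minima at the two ends of the path at B3LYP-D3(BJ)/def2-SVP in the gas phase that comes to -10.4 kcal/mol.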